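Look at the two partners in this reaction: `[CH2:9]=[O+:7][O-:2].C[C:8]1=[CH:5]CCCC1=O>>C[C@@:8]12C(=O)CCC[C@@H:5]1[CH2:9][O:7][O:2]2`. Begin with the ring partner. C8 carries a methyl group and is bonded directly to the ketone carbon of the six-membered ring, while C5 carries one hydrogen and a ring methylene group. C8 and C5 share the ring double bond, so one end of that double bond sits right on the ketone carbon.

And the other partner? It is a chain of three heavy atoms. C9 is a methylene carbon with two hydrogens, double-bonded to O7, and O7 is singly bonded to the terminal O2. As drawn, O7 bears a formal positive charge and O2 a formal negative charge, and the partner as a whole is neutral.

What has to happen to reach the product? Read the product from the ring carbons outward. C5 is now bonded to C9, C8 is now bonded to O2, and the chain of C9, O7 and O2 stays in one piece. Two bonds form, then, and the chain spans the two ring carbons.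

Which end of the chain goes to which ring carbon? The methylene carbon C9 ends up on C5, the carbon with the hydrogen, and the terminal oxygen O2 ends up on C8, the carbon with the methyl group. C8 in the product has four neighbours: the methyl carbon, the ketone carbon, C5 and O2. Does any hydrogen move? None does: each one stays on the carbon that holds it in the reactants.

Now count the new ring in the product: C8, O2, O7, C9, C5. That makes five atoms, with an oxygen-oxygen single bond in the ring, and the ring is fused to the six-membered ring along C5-C8.

The saddle point between these structures has the endo shape. How high is it?

Each number in a solvent rests on single points at the gas-phase geometries, in electronic energy at B3LYP-D3(BJ)/def2-SVP, and is set against the gas phase; the barrier is counted from the complex of the two partners; up to 0.5 kcal/mol counts as about the same. For this addition the calculation finds a barrier of 1.4 kcal/mol in the gas phase. For acetonitrile, the conductor-like model raises the barrier by 0.7 kcal/mol; SMD raises it by 0.4 kcal/mol: the second counts as about the same as in the gas phase. For toluene, the conductor-like model raises the barrier by 0.3 kcal/mol; SMD raises it by 0.1 kcal/mol: both count as about the same as in the gas phase. Between the two solvents in the conductor-like model the barrier differs by 0.4 kcal/mol, which counts as about the same. Charges are IAO charges. The labelled atoms are the methylene carbon C9, the central oxygen O7 and the terminal oxygen O2 of the chain, with the ring carbons C8 and C5: C9-C5 and O2-C8 are the new bonds, while C9-O7 and C5-C8 each drop to a single bond. At the transition state the labelled atoms bear about as much charge, signs aside, as at the reactant end of the path. Take 100 steps computed alike whose labelled atoms bear about as much charge, signs aside, at the transition state: acetonitrile in the conductor-like model lowers the barrier in 51 of them, leaves it about the same in 33 and raises it in 16; this step is among the 16 with the higher barrier; in SMD acetonitrile leaves this step's barrier about the same.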